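The question is how high the barrier of the step `c1ccc([N+:8](=[CH2:4])[O-:9])cc1.CCO[C:2]#[CH:7]>>CCO[C:2]1=[CH:7][O:9][N:8](c2ccccc2)[CH2:4]1` stands, how long its two forming bonds are at the transition state, and where along the path that saddle point lies.

What the forecaster could see were the structures, the bonds that change, the level and the medium, and what it could not see was any number of the calculation. The step drawn here, read from left to right, is a 1,3-dipolar cycloaddition of a nitrone to an alkyne. In this step, partner A is `[CH2:4]=[N+:8]([O-:9])c1ccccc1`, which bears C4, N8 and O9, and partner B is `[CH:7]#[C:2]OCC`, which bears C2 and C7.

The structures can be read as drawn. Partner A offers a chain of three atoms: C4 is a methylene end, N8 carries a formal positive charge and the phenyl ring, and O9 carries a formal negative charge. Partner B offers the two ends of its triple bond: C2 bears the ethoxy group and C7 bears a hydrogen. Two bonds form, C4-C2 and O9-C7, and a five-membered ring closes through C4, N8, O9, C7 and C2. C4-N8 drops to a single bond. C2-C7 is drawn as a triple bond in partner B and as a double bond in the product.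

The forecaster reasoned that the ethoxy group would push electron density onto C7 and leave C2 as the electrophilic carbon. It thought that the highest occupied orbital of partner B and the lowest unoccupied orbital of partner A would be the pair that dominates. It mistakenly expected a large coefficient on C7 to favour bonding to O9, whereas that pair of orbitals would favour bonding of C7 to C4, since a nitrone's lowest unoccupied orbital is larger on the carbon end than on the oxygen. The forecaster concluded that O9-C7 should be the shorter and more advanced of the forming bonds and that C4-C2 should stay long and loosely formed. The forecaster judged that long forming bonds and the exothermic closing of the ring should put the transition state early. The forecaster reasoned that a free-energy barrier counted from the complex should carry an entropic cost and that the electron-rich alkyne should keep it in check.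

In the calculation, the path has a single stage, and the saddle point on it has a single imaginary frequency of 380i cm-1. C4-C2 makes up 73% of the stretching of the two forming bonds in the imaginary mode, and O9-C7 makes up 27% of the stretching of the two forming bonds in the imaginary mode.

Now the geometry of that saddle point. The optimised structure has C4-C2 at 2.16 Å at the transition state, and the forecast of 2.35 Å for C4-C2 turned out 0.19 Å too long. The oxygen end of the new ring shows O9-C7 at 2.30 Å. The forecast of 2.05 Å for O9-C7 turned out 0.25 Å too short. For scale, the path ends with C4-C2 at 1.50 Å at the product end of the path and O9-C7 at 1.37 Å.

Next comes the electronic picture of the same structure. Bond orders are Wiberg bond orders in the IAO basis, at B3LYP-D3(BJ)/def2-SVP. The two new bonds appear as C4-C2 with a bond order of 0.32 at the transition state and O9-C7 with a bond order of 0.25. The bonds that the partners bring along stand as C4-N8 with a bond order of 1.37, C2-C7 with a bond order of 2.42 and N8-O9 with a bond order of 1.26. Measured along the whole step, C4-C2 stands at 32% of its change in bond order, and O9-C7 stands at 22% of its change in bond order. The two forming bonds have made 27% of their change in bond order on average, with a synchronicity of 0.82 at the transition state. The blind forecast that the transition state would be early holds: the saddle point is early.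

For the orbitals of the separate partners, the gap from the HOMO of partner A to the LUMO of partner B at B3LYP-D3(BJ)/def2-SVP, 7.5 eV, is larger than the gap from the HOMO of partner B to the LUMO of partner A at B3LYP-D3(BJ)/def2-SVP, 5.0 eV.

Now the energies. What follows is free energy (harmonic, 1 M) at ωB97M-V/def2-TZVP on geometries from B3LYP-D3(BJ)/def2-SVP in the gas phase, with each barrier counted from the complex of the two partners, wherever nothing else is named. On the cost of deforming each partner, the electronic distortion energy of partner A at B3LYP-D3(BJ)/def2-SVP in the gas phase, 8.3 kcal/mol, and that of partner B, 9.3 kcal/mol, are about the same. The contact between the two brings an electronic interaction energy of -11.7 kcal/mol between the two distorted partners at the transition state at B3LYP-D3(BJ)/def2-SVP in the gas phase. The step as a whole comes to a -43.1 kcal/mol reaction energy at ωB97M-V/def2-TZVP//B3LYP-D3(BJ)/def2-SVP in the gas phase, in free energy (harmonic, 1 M), between the minima at the two ends of the path.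

There remains the height of the barrier itself. Across the levels tried, keeping the structures of the saddle point and of the minima on both sides as B3LYP-D3(BJ)/def2-SVP gave them, the barrier in free energy (harmonic, 1 M) above the complex of the two partners in the gas phase is 16.4 kcal/mol at B3LYP-D3(BJ)/def2-SVP, 19.0 kcal/mol at B3LYP/6-31G(d), 18.6 kcal/mol at B3LYP-D3(BJ)/def2-TZVP, 20.5 kcal/mol at ωB97X-D/6-311+G(d,p) and 19.8 kcal/mol at ωB97M-V/def2-TZVP. The blind forecast of 20.0 kcal/mol for the barrier in free energy (harmonic, 1 M) above the complex of the two partners at ωB97M-V/def2-TZVP//B3LYP-D3(BJ)/def2-SVP in the gas phase turned out 0.2 kcal/mol too high, which counts as a hit.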